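Start at the reacting atoms in `C[N:9]1[C:5](=O)[CH2:4][C@H:2]1c1cccc(C(F)(F)F)c1>>C[N:9]=[C:5]=O.FC(F)(F)c1cccc([CH:2]=[CH2:4])c1`: C5 is a carbonyl carbon, N9 carries a methyl group, C4 is a methylene carbon, and C2 carries one hydrogen and an aryl ring with a trifluoromethyl group meta to the point of attachment.

The step drawn here, read from left to right, is a [2+2] cycloreversion of a beta-lactam to an alkene and an isocyanate.

The left side is one molecule, a lactam built on a four-membered ring that holds one nitrogen and three carbons. Its amide bond joins N9 to C5, and C2 is a stereocentre, drawn with one defined configuration. The right side is two molecules. One is methyl isocyanate, which takes N9 with its methyl group and C5 with its oxygen. The other is a styrene with the trifluoromethyl group meta to the vinyl group; C2 and C4 are the two carbons of that vinyl group, and C4 is its terminal methylene.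

Two ring bonds are gone on the product side: C4-C5 breaks, and C2-N9 breaks. These two bonds share no atom. C4-C2, a single bond on the left, rises to a double bond. N9-C5 also rises to a double bond. Each of these two pairs of atoms was already joined on the left, and no pair of atoms that stood apart there is bonded on the right. C5 ends with two double bonds, one to N9 and one to its oxygen. C2 is a stereocentre on the left only.

The level is B3LYP-D3(BJ)/def2-SVP in the gas phase, for geometries and harmonic frequencies too; each reaction energy is the difference between the separate, relaxed molecules of the two sides: what the product side has, less what the reactant side has; the class is one in which one molecule becomes two; each species counts as an ideal gas at 1 atm, 298.15 K. In electronic energy the reaction energy is 17.5 kcal/mol, in free energy 0.7 kcal/mol: this step's correction comes to -16.8 kcal/mol. By itself the entropy term is -14.3 kcal/mol: each of the two products has translation and rotation of its own, where the one reactant had a single share; zero-point energy and thermal enthalpy make up the other -2.5 kcal/mol of the correction. Whatever the class, over 8,144 computed steps in which one molecule becomes two, the largest with 24 non-hydrogen atoms, -15.1 kcal/mol is the median correction, and from -17.1 kcal/mol to -13.3 kcal/mol lie four in five; where no class is known, take 15.1 kcal/mol off the electronic reaction energy and keep a margin of 2.0 kcal/mol. That margin comes from the steps counted, most of which lose a small molecule, and does not hold for every class: many steps that split a molecule take off about 18 kcal/mol. For the 46 steps counted in this class alone the correction has a median of -16.8 kcal/mol and spans -17.9 kcal/mol to -16.2 kcal/mol in four cases of five; the step told here stands inside that range. Knowing the class sharpens the estimate: take 16.8 kcal/mol off the electronic reaction energy of a further step to reach the one in free energy, margin 1.1 kcal/mol, as far as that range reaches from the median; neither margin says how accurate a reaction energy is at this level: each measures the spread of the correction. On this step, by the count of molecules alone, 17.5 kcal/mol less 15.1 kcal/mol gives 2.4 kcal/mol, 1.7 kcal/mol from the computed 0.7 kcal/mol: inside the count's margin of 2.0 kcal/mol. The class's rule on this step: 17.5 kcal/mol less 16.8 kcal/mol gives 0.7 kcal/mol, which is the computed value to the tenth; here the class's rule comes nearer.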